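`c1cccc(CC/[CH:1]=[CH:6]/[C:7](=O)c2ccc(cc2)C)c1.C([S-:8])C(=O)OC`

The bond to be made is C1-S8, and no bond is drawn as breaking in `c1cccc(CC/[CH:1]=[CH:6]/[C:7](=O)c2ccc(cc2)C)c1.C([S-:8])C(=O)OC>>C(c1ccccc1)C[C@H:1](/[CH:6]=[C:7](/[O-])c1ccc(C)cc1)[S:8]CC(=O)OC`. As drawn, the step is a conjugate addition of a thiolate to an unsaturated carbonyl compound. A sceptic reads the drawing with care and asks what it really commits to. The thioglycolate thiolate carries its formal negative charge on S8, and in the product that charge stands on the oxygen bonded to C7. On the substrate, C1 bears a hydrogen and a two-carbon chain that carries a phenyl ring; C6 bears a hydrogen; C7 bears the carbonyl oxygen and a methyl-substituted benzene ring. Between the two drawn sides C6-C1 becomes a single bond, C7-C6 rises to a double bond and the bond from C7 to oxygen drops to a single bond.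

That leaves several things unsettled. How close do S8 and C1 stand at the saddle point? How much of each bond change is present in that one picture? Which partner gives electrons? How large is the barrier, and how do the two sides compare in energy? Behind both geometries and energies stands OrbMol v2, which is a neural network potential. The potential approximates ωB97M-V/def2-TZVPD. Geometries and energies both carry a correction from a small network taught on related steps at the potential's target DFT level.

Take the distance. The transition state has C1-S8 of length 2.46 Å. Set beside it stands C1-S8 measuring 1.89 Å at the product end. A distance leaves the bonding open, and the bonds themselves need a measure. GFN2-xTB provided charges and Wiberg bond orders. What does each of the three bonds between labelled atoms carry in this picture? The saddle point shows a C1-S8 bond order of 0.35 at the saddle, with a C6-C1 bond order of 1.54 and a C7-C6 bond order of 1.21.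

Where has the charge gone? The thioglycolate thiolate has given up electron density at the transition state, and the substrate has taken up electron density at the transition state.

Now the energy, which the structures cannot supply. Gas-phase electronic energy is meant, measured from the complex of both partners. For this step the computation returns an 8.4 kcal/mol barrier. And the two sides? They are separated by a reaction energy of 2.5 kcal/mol, between the path's two minima. The start is one located arrangement of the partners, in one conformer, which need not be the lowest. The saddle point lies below the separated partners.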